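`[CuH:4]<-1<-2(<-[CH:1](C[C@H]3C[C@]4(C(OCO4)=CC3=O)[C@H](Cc3cnc(c(c3)OC)OC)C)=[CH2:3]1)<-[P](C(C)C)(C(C)C)CC[P]2(C(C)C)C(C)C`

Dear colleague, our organic partner is a terminal alkene, C1-C3, tied through one methylene to a six-membered enone ring, and both of its carbons sit side-on on copper, Cu4: `[CuH:4]<-1<-2(<-[CH:1](C[C@H]3C[C@]4(C(OCO4)=CC3=O)[C@H](Cc3cnc(c(c3)OC)OC)C)=[CH2:3]1)<-[P](C(C)C)(C(C)C)CC[P]2(C(C)C)C(C)C>>[Cu:4]<-1([CH2:3][CH2:1]C[C@@H]2C(C=C3OCO[C@]3(C2)[C@@H](C)Cc2cc(c(nc2)OC)OC)=O)<-[P](CC[P]1(C(C)C)C(C)C)(C(C)C)C(C)C`. The step is the shift of a hydride from copper to the inner carbon of a bound alkene. Here the inner carbon is C1, the one carrying the methylene link, and C3 is the terminal carbon. The hydride is H4, which sits on Cu4 at the start. In the starting complex Cu4 holds bis(diisopropylphosphino)ethane. The enone ring shares an edge with a five-membered ring holding two oxygens, and the shared carbon carries a branched chain ending in a pyridine with two methoxy groups. None of that ring system touches the copper in the drawing. As the drawing has it, C1-H4 forms while Cu4-H4 and Cu4-C1 break. At the end, Cu4 sits on C3 alone, as a copper alkyl, and C1 has taken H4.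

The drawing leaves some questions open. Both geometries and energies were computed with a neural network potential, OrbMol v2; the potential was trained to reproduce ωB97M-V/def2-TZVPD, and geometries and energies carry a correction from a small network, which learned at that level from related steps but from none that leave copper on the end carbon. Which way round does the alkene take the hydride? The drawing fixed the direction of addition, the calculation did not find it, and the direction with Cu4 on C1 is not covered here. Does the enone get a turn as the partner? No other reactive group of the molecule was examined. Which spin state does the copper complex carry? All three points were treated with paired spins, as a singlet.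

Now for the shape, beginning with the copper. Cu4-H4 is 1.60 Å at the start and 1.62 Å at the saddle point. Cu4-C1 moves from 2.14 Å at the start to 2.11 Å at the saddle. Next, the carbons that receive the hydride. C1-H4 is 1.63 Å in the transition structure. C1-C3 is 1.36 Å at the start and 1.43 Å in the transition structure. No bond lengths are quoted for the end, as too few were checked.

Last come the energies, read in this frame. The scale is gas-phase electronic energy, from the starting form. The forward step carries a barrier that comes to 10.3 kcal/mol. The path began from one starting conformer. The end lies 14.5 kcal/mol below the start, and the end faces a barrier of 24.8 kcal/mol for the way back. Zero-point energy is not part of the electronic energies, and a hydrogen moves in this step.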